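One bond has to break in `N#CC[C:7]1=[CH:2][CH2:6][S:1][CH:9]=[CH:5]1>>N#CC/[C:7]([CH:2]=[CH2:6])=[CH:5]/[CH:9]=[S:1]`: S1-C6, the link between sulfur and the saturated ring carbon. No bond forms between atoms that were apart. The six-membered ring of the reactant, made up of S1, C6, C2, C7, C5 and C9, opens to a chain, and the cyanomethyl group stays on C7. The drawn structures also require a reshuffling of the remaining ring bonds. C6-C2 rises to a double bond, C7-C5 rises to a double bond, and S1-C9 rises to a double bond, which leaves sulfur as the end of a thiocarbonyl unit. C2-C7 drops to a single bond, and C5-C9 drops to a single bond. The step drawn here, read from left to right, is a six-electron ring opening of a 2H-thiopyran, in which the bond from sulfur to the saturated ring carbon breaks, to an open-chain thiocarbonyl compound with a cis middle double bond.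

The saddle point of this step and the minima on both sides were optimised at B3LYP-D3(BJ)/def2-SVP, and every other level is a single point on those structures. Two questions are open. How high is the saddle point above the reactant, and what is the energy of the product relative to it? How far apart do the values of the different levels lie? Unless the sentence names something else, read every energy as electronic energy at B3LYP-D3(BJ)/def2-SVP in the gas phase and every barrier as measured from the reactant at its lowest located minimum.

On the level of the optimisation, the ring opening has a 25.7 kcal/mol barrier above the reactant at its lowest located minimum, in electronic energy at B3LYP-D3(BJ)/def2-SVP in the gas phase. For the whole step, the calculation finds a reaction energy of 15.3 kcal/mol between the reactant and the product, each at its lowest located minimum, in electronic energy at B3LYP-D3(BJ)/def2-SVP in the gas phase.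

The first single point assigns the ring opening a 25.8 kcal/mol barrier above the reactant at its lowest located minimum, in electronic energy at B3LYP/def2-SVP//B3LYP-D3(BJ)/def2-SVP in the gas phase. The whole step comes to a reaction energy of 13.7 kcal/mol between the reactant and the product, each at its lowest located minimum, in electronic energy at B3LYP/def2-SVP//B3LYP-D3(BJ)/def2-SVP in the gas phase. At B3LYP-D3(BJ)/def2-SVP, in electronic energy, the D3(BJ) dispersion term moves the barrier, counted from the reactant at its lowest located minimum, by 0.1 kcal/mol: the two values count as about the same.

Next comes PBE0-D3(BJ)/def2-TZVP, a single point with another functional and another basis set. The ring opening now has a 31.4 kcal/mol barrier above the reactant at its lowest located minimum, in electronic energy at PBE0-D3(BJ)/def2-TZVP//B3LYP-D3(BJ)/def2-SVP in the gas phase. For the whole step, this single point yields a reaction energy of 21.3 kcal/mol between the reactant and the product, each at its lowest located minimum, in electronic energy at PBE0-D3(BJ)/def2-TZVP//B3LYP-D3(BJ)/def2-SVP in the gas phase. With B3LYP-D3(BJ)/def2-SVP as the reference, PBE0-D3(BJ)/def2-TZVP//B3LYP-D3(BJ)/def2-SVP gives a barrier, counted from the reactant at its lowest located minimum, that is 5.7 kcal/mol higher, in electronic energy in the gas phase.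

The remaining level is ωB97X-D/def2-TZVP. Its single point gives the ring opening a 32.6 kcal/mol barrier above the reactant at its lowest located minimum, in electronic energy at ωB97X-D/def2-TZVP//B3LYP-D3(BJ)/def2-SVP in the gas phase. The whole step stands at a reaction energy of 19.7 kcal/mol between the reactant and the product, each at its lowest located minimum, in electronic energy at ωB97X-D/def2-TZVP//B3LYP-D3(BJ)/def2-SVP in the gas phase. With B3LYP-D3(BJ)/def2-SVP as the reference, ωB97X-D/def2-TZVP//B3LYP-D3(BJ)/def2-SVP gives a barrier, counted from the reactant at its lowest located minimum, that is 6.9 kcal/mol higher, in electronic energy in the gas phase.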